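`[CH3:6][OH:8].COC[C:3](CC(C)C)=[O:9]>>[CH2:6]=[O:8].COC[C@H:3](CC(C)C)[OH:9]`

`[CH3:6][OH:8].COC[C:3](C(OC)OC)=[O:9]>>[CH2:6]=[O:8].COC[C@H:3](C(OC)OC)[OH:9]`

As drawn, from left to right, either reaction is an uncatalysed transfer of two hydrogens from an alcohol to a carbonyl group.

The one change between the two structures is the group on C3: the isobutyl member carries an isobutyl group there, and the dimethoxymethyl member carries a dimethoxymethyl group, a carbon with one hydrogen and two methoxy groups. Everything else in the two drawings is the same. One partner in each reaction is methanol, with H6 on its carbon C6 and H8 on its oxygen O8. The other partner is a ketone, with C3 as the carbonyl carbon and O9 as the carbonyl oxygen; besides the changed group, C3 bears a methoxymethyl group in both members. The changed group is bonded directly to C3, an atom that gains a bond, and stands one atom away from O9. No bond inside that group is drawn as changing. In both reactions two bonds form, H6-C3 and H8-O9, and two break, H6-C6 and O8-H8. Methanol hands over both hydrogens: C6-O8 rises to a double bond and C3-O9 drops to a single bond. The products are formaldehyde and a secondary alcohol, whose C3 now holds the former H6 and a hydroxyl group made of O9 and the former H8, and is drawn as a stereocentre.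

Both kinds of energy rest on the geometries computed at B3LYP-D3(BJ)/def2-SVP, and the harmonic frequencies are computed there too; at 1.0 kcal/mol or less a gap counts as too close to call; every barrier below is computed at B3LYP-D3(BJ)/def2-SVP in the gas phase; for either member a barrier is the height above the separated molecules; the free energies are for 298.15 K, each molecule taken as an ideal gas at 1 atm; from two separated molecules a barrier in free energy also counts the free motion that is lost when the two move as one at the saddle point, which the electronic energy leaves out.

In electronic energy, the isobutyl member has a barrier of 22.3 kcal/mol and the dimethoxymethyl member one of 18.2 kcal/mol; the gap is 4.1 kcal/mol, and the lower barrier is the dimethoxymethyl member's.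

The barriers in free energy are 32.2 kcal/mol for the isobutyl member and 29.2 kcal/mol for the dimethoxymethyl member: the dimethoxymethyl member has the lower barrier, by 3.0 kcal/mol.

The barriers move by +9.9 kcal/mol for the isobutyl member and by +11.0 kcal/mol for the dimethoxymethyl member between electronic energy and free energy; the dimethoxymethyl member's barrier less the isobutyl member's makes a gap of -4.1 kcal/mol before the change and of -3.0 kcal/mol after, a move of 1.1 kcal/mol.

Taking the counted pairs of the class together, 251 pairs of 227 reactions, barriers move by 9.8 kcal/mol in the median, gaps by 0.5 kcal/mol, each taken without its sign; in eight of ten pairs the gap moves by 0.9 kcal/mol at most; where the gap is called in electronic energy, in 135 pairs, the order holds in free energy in 109, turns in none and is too close to call in 26; this pair is among those counted.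

Turning to a further pair of the class, the gap in electronic energy carries over to free energy as it is, within 0.9 kcal/mol in eight cases of ten; the barriers themselves move at least twice as far: 9.8 kcal/mol in the median against 0.5 kcal/mol; the 0.9 kcal/mol comes from the spread of the gaps' moves and says nothing of the error of the harmonic treatment.

The gap of this pair moves by 1.1 kcal/mol, which lies beyond the 0.9 kcal/mol that covers eight cases of ten; the pair's order holds: the dimethoxymethyl member has the lower barrier in electronic energy and in free energy.

How often such an estimate holds was counted on some computed cases of the class; for further cases it may hold less often.

Outside that comparison, on the same geometries, the more reliable ωB97M-V/def2-TZVP gives electronic barriers of 31.3 kcal/mol for the isobutyl member and 28.8 kcal/mol for the dimethoxymethyl member.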